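What a forecaster could see here was limited to the structures, the bonds that change, the level, the medium and what was asked; it could see no number of the calculation. The step is drawn as `CCC/[N:4]=[CH:6]/[CH:2]=[CH:3]\[O:7][C:5](C)=O>>CCC[N:4](/[CH:6]=[CH:2]\[CH:3]=[O:7])[C:5](C)=O`. The step drawn here, read from left to right, is a 1,5-shift of an acyl group from oxygen to nitrogen. In the reactant the acetyl group sits on O7, at one end of the chain N4, C6, C2, C3, O7, and the imine nitrogen N4 stands at the other end. N4-C5 forms and O7-C5 breaks. In the drawn product C6-C2 and C3-O7 each rise to a double bond, while N4-C6 and C2-C3 each drop to a single bond. The product has an amide at N4 and an aldehyde carbonyl at C3. How high the barrier stands, and how long the two bonds are at the transition state, cannot be read off these drawings.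

The forecaster judged the imine nitrogen to be a modest nucleophile and the ester carbonyl a modest electrophile. The forecaster reasoned that the enol oxygen would have to carry negative charge as it left. The forecaster judged these three features to set the height of the barrier. The forecaster pictured C5 as partly tetrahedral, with N4 attacking as O7 let go. The forecaster assumed that both bonds would change roughly in concert at the same carbon, and that each partial bond would be stretched beyond a normal single bond. It expected a downhill step to make the forming bond slightly longer than the breaking one, but it judged this effect too slight to make the transition state early. The forecaster concluded that the saddle point would be central.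

Turning to energies, barriers are counted from the minimum at the reactant end of the path; unless something else is named they are given in free energy (harmonic, 1 M), in the gas phase, at ωB97M-V/def2-TZVP//B3LYP-D3(BJ)/def2-SVP. For the step as a whole the calculation arrives at a reaction energy of -2.9 kcal/mol in free energy (harmonic, 1 M) between the minima at the two ends of the path at ωB97M-V/def2-TZVP//B3LYP-D3(BJ)/def2-SVP in the gas phase. For the saddle point itself it gives a barrier in free energy (harmonic, 1 M) above the minimum at the reactant end of the path at ωB97M-V/def2-TZVP//B3LYP-D3(BJ)/def2-SVP in the gas phase that comes to 12.3 kcal/mol. The blind forecast of 28.0 kcal/mol for the barrier in free energy (harmonic, 1 M) above the minimum at the reactant end of the path at ωB97M-V/def2-TZVP//B3LYP-D3(BJ)/def2-SVP in the gas phase came out 15.7 kcal/mol too high.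

The optimised product has N4-C5 measuring 1.44 Å at the product end of the path, and the optimised saddle point has N4-C5 measuring 1.87 Å at the transition state. The forecast of 1.90 Å for N4-C5 came out 0.03 Å too long, which counts as a hit. For the breaking bond the reactant has O7-C5 measuring 1.38 Å at the reactant end of the path, and the saddle point has O7-C5 measuring 1.55 Å at the transition state. The forecast of 1.82 Å for O7-C5 came out 0.27 Å too long.

A second view of the same structure comes from the electron distribution: by bond order is meant the Wiberg bond order in the IAO basis, by charge the IAO charge, at B3LYP-D3(BJ)/def2-SVP. The saddle point shows an N4-C5 bond order of 0.45 at the transition state and an O7-C5 bond order of 0.68. Along the chain it has a C6-C2 bond order of 1.22 and a C3-O7 bond order of 1.25. The two remaining chain bonds show an N4-C6 bond order of 1.66 and a C2-C3 bond order of 1.56. Expressed as progress, N4-C5 stands at 45% of its change in bond order, and O7-C5 stands at 31% of its change in bond order. On average the two forming and breaking bonds stand at 38% of their change in bond order. The computed structure also has a synchronicity of 0.82 at the transition state. As to the place of the saddle point on the path, the blind forecast that the transition state would be central does not hold: the saddle point is early.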